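`COC(=O)[C:6]1=[C:7](C(F)(F)F)[N:1](C)[C:8](=[O:3])[C:5]1=O>>COC(=O)[C:6](/[C:7](C(F)(F)F)=[N:1]/C)=[C:5]=O.[C-:8]#[O+:3]`

`COC(=O)[C:6]1=[C:7](COC(C)=O)[N:1](C)[C:8](=[O:3])[C:5]1=[O:2]>>COC(=O)[C:6](/[C:7](COC(C)=O)=[N:1]/C)=[C:5]=[O:2].[C-:8]#[O+:3]`

The two reactions shown share their class: either one, taken from left to right as drawn, is a loss of carbon monoxide from a pyrrole-2,3-dione to an imidoylketene.

The trifluoromethyl member carries a trifluoromethyl group on C7 where the acetoxymethyl member carries an acetoxymethyl group, and that is the single change between the two structures. On the left-hand side of each reaction stands one molecule, a five-membered ring with a methyl group on its nitrogen, a methyl ester on one ring carbon and two adjacent ring carbonyl groups. The ring atoms in sequence are N1, C7, C6, C5 and C8; the ester stands on C6 and O3 on C8. On the right-hand side stand two molecules, an open-chain imidoylketene and carbon monoxide. In both reactions the two bonds that break are N1-C8 and C8-C5, the two ring bonds of C8; the ring is thereby opened, and C8 and O3 make up the carbon monoxide, with C8-O3 drawn as a double bond on the left and a triple bond on the right. N1-C7 rises to a double bond, C6-C7 drops to a single bond and C5-C6 rises to a double bond. The right-hand molecule therefore has its ketene unit at C6 and C5 and its imidoyl unit at C7 and N1. The changed group stands on C7 on each side, and C7 is itself an atom whose bonds change, in N1-C7 and C6-C7. C7 is bonded to N1, an end of N1-C8, and the group is further off from C8 and C5.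

What is compared throughout is the electronic reaction energy at B3LYP-D3(BJ)/def2-SVP; reaction energies are ranked with their signs, the more negative being the lower, and not ranked at 1.0 kcal/mol or less apart; right-hand side less left-hand side, taken between the separate, relaxed molecules of the two sides: that is either member's reaction energy; reactants and products keep their gas-phase structures, and the solvent model is applied to these in a single-point calculation.

In the gas phase the reaction energy of the trifluoromethyl member is 35.2 kcal/mol and that of the acetoxymethyl member 40.1 kcal/mol; the trifluoromethyl member's reaction energy is the lower of the two, by 4.9 kcal/mol.

In a conductor-like polarizable continuum model of acetonitrile the trifluoromethyl member shows a reaction energy of 38.9 kcal/mol, the acetoxymethyl member one of 44.8 kcal/mol: the trifluoromethyl member is lower in reaction energy by 5.9 kcal/mol.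

On paper, the acetoxymethyl member's reaction forwards and the trifluoromethyl member's backwards add up to an exchange, whose energy is the acetoxymethyl member's reaction energy less the trifluoromethyl member's.

From the gas phase to the conductor-like model of acetonitrile, +3.7 kcal/mol is the shift of the trifluoromethyl member's reaction energy and +4.7 kcal/mol that of the acetoxymethyl member's; the difference was +4.9 kcal/mol and becomes +5.9 kcal/mol: a change of 1.0 kcal/mol.

For this class the count runs over 202 pairs, which draw on 139 reactions: 0.7 kcal/mol is the median size of a difference's change, 4.5 kcal/mol that of a reaction energy's shift; in eight pairs out of ten the change is 1.6 kcal/mol or less; for the 150 pairs that can be ranked in the gas phase, the ranking in the conductor-like model of acetonitrile is the same in 135, reversed in none and too close to call in 15; this pair was itself counted.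

Given a further pair from this class, no correction is applied: the difference in the gas phase is taken over in the conductor-like model of acetonitrile, and eight times out of ten that misses by 1.6 kcal/mol or less; in 135 of the 150 ranked pairs the lower member stays the same; the 0.7 kcal/mol of a difference compares with 4.5 kcal/mol for a reaction energy on its own: at least double; the counts compare one setting with the other and give no verdict on the continuum model.

Carried over unchanged, this pair's difference would be off by 1.0 kcal/mol, within the 1.6 kcal/mol allowed; and the trifluoromethyl member keeps the lower reaction energy from the gas phase to the conductor-like model of acetonitrile.

How often such an estimate holds was counted on some computed cases of the class; for further cases it may hold less often.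

The gas-phase reaction energies are better taken from ωB97M-V/def2-TZVP, which on the same geometries gives +24.4 kcal/mol for the trifluoromethyl member and +28.8 kcal/mol for the acetoxymethyl member.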